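How high is the barrier for this reaction, `c1c(C)c(Oc2c3[nH]ccc3nc(n2)Nc2ccc(C#N)nc2)c(C)cc1/[CH:5]=[CH:8]/C#N.[cH:9]1o[cH:4][cH:2][cH:1]1>>c1c(C)c(c(cc1[C@@H:5]1[C@H:9]2O[C@H:4]([CH:2]=[CH:1]2)[C@H:8]1C#N)C)Oc1nc(Nc2cnc(cc2)C#N)nc2c1[nH]cc2`, and how long are the two forming bonds at its transition state?

The forecaster thought that the furan would be the diene and that the cyano-bearing alkene would be the dienophile. The forecaster was given the drawings, the bonds that change, the method and what was asked, but no number.

Let us read the labels together. C5 carries the aryl ring and C8 the cyano group, and these two atoms share the alkene bond. In the furan, C9 and C4 are the carbons next to the oxygen, and C1 and C2 lie between them. Two bonds form, C5-C9 and C8-C4. In the product the oxygen bridges C9 and C4, and C1-C2 has risen to a double bond. C5-C8, C9-C1 and C2-C4 drop to single bonds.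

Now the height of the barrier. The forecaster reasoned that the furan should be a poor diene because the reaction would sacrifice the stabilization of its ring. It thought the cyano group would help by lowering the acceptor orbital of the alkene, though only as a moderate activator. It expected the aryl group on C5 to work against reaction because its conjugation with the alkene would be lost in the product. The forecaster thought the para oxygen substituent of that ring would slightly weaken the electrophilicity of the alkene. It judged that attractive contacts would offset some of this.

Next come the lengths. The forecaster expected the furan to engage first at C5, the alkene carbon beta to the cyano group. It reasoned that C5 would be the electrophilic site and that negative charge could rest on C8 next to the nitrile. That should make C5-C9 the shorter bond. The forecaster thought the aryl group on C5 would compete by stabilizing charge there, so the gap between the two bonds should stay moderate.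

Now we can turn to the calculation.

Read left to right, the step is a Diels-Alder reaction.

Behind the energies and geometries stands OrbMol v2, which is a neural network potential. The potential aims to copy ωB97M-V/def2-TZVPD. A small network taught on related steps at the potential's target DFT level corrected geometries and energies alike.

Barriers are counted from the isolated molecules, in gas-phase electronic energy.

For this step the calculation arrives at a barrier of 17.6 kcal/mol. The blind guess of 20.0 kcal/mol for the barrier ended up 2.4 kcal/mol too high. The energy balance of the whole reaction is a -12.9 kcal/mol reaction energy, between the separated, relaxed molecules of both sides. A single initial conformer underlies the barrier.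

For a yardstick on the new bonds, the computation returns C5-C9 at 1.57 Å at the product end and C8-C4 measuring 1.57 Å at the product end of the path.

Now look at the transition state itself. GFN2-xTB gave both the charges and the Wiberg bond orders. The forming bonds carry a bond order of 0.38 for C5-C9 at the transition state and a bond order of 0.35 for C8-C4. Beside them stand a bond order of 1.37 for C5-C8, a bond order of 1.29 for C9-C1 and a bond order of 1.30 for C2-C4. Then comes a bond order of 1.56 for C1-C2.

And the lengths of the forming bonds? The computed structure has C5-C9 measuring 2.08 Å at the saddle. The forecast of 2.13 Å for C5-C9 turned out 0.05 Å too long. At the furan's other carbon, the same structure has C8-C4 of length 2.13 Å at the transition state. The guess of 2.32 Å for C8-C4 lay 0.19 Å too long. The nitrile group on the alkene lies away from the diene (exo), and the other approach is not told here.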